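The forecaster had the structures, the bonds that change, the medium and what was asked, and it had no number of the calculation. The step as drawn is `c1(c(cc(cc1)[C:1]#[C:9][C:3](C)C)Cl)NC(COc1c(c([nH]n1)C)-c1ccc(C(C)(C)C)cc1Cl)=O.[CH2:2]=[CH:6]C#N>>[C:3](C)([CH2:2][CH:6]C#N)(C)[C:9]#[C:1]c1ccc(c(Cl)c1)NC(=O)COc1c(c([nH]n1)C)-c1ccc(C(C)(C)C)cc1Cl`. In kind, the step is an attack of a carbon radical on an alkene with an acceptor group.

In the substrate, the radical centre C3 bears two methyl groups and is bonded to the alkyne carbon C9, whose partner C1 is attached to an aryl ring. In the acrylonitrile, C2 is the methylene end and C6 carries the cyano group. The new bond is C3-C2, and the product has its radical centre on C6.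

The forecaster reasoned that the two methyl groups would make C3 fairly nucleophilic and that charge transfer into the electron-poor alkene would lower the barrier. Against this, it reasoned that delocalisation through the alkyne into the aryl ring would be lost at C3 and that this loss would raise the barrier. In addition, it assumed that the large substrate would hold the acrylonitrile by dispersion and dipolar contact and that giving up part of this contact would add to the barrier. The forecaster judged that the stabilised radical would move the transition state later and that polar assistance would keep it fairly early. Those two effects should fix the length of the forming bond.

How high is the step, and how far apart are C3 and C2 at the saddle? The source of geometries and energies is OrbMol v2, which is a neural network potential. Gas-phase electronic energy is meant, counted from the complex of the two partners.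

The calculation arrives at a barrier that comes to 14.0 kcal/mol. The blind forecast of 10.0 kcal/mol for the barrier lies 4.0 kcal/mol under the calculated value. The step as a whole comes with a -10.3 kcal/mol reaction energy from start to end of the path. The barrier starts from one arrangement and conformer of the partners, and a lower one is not ruled out.

Now the geometry, beginning with the bonds beside the reacting atoms. Next to the new bond, the optimised structures have a C2-C6 length of 1.33 Å in the path's first minimum, a C9-C3 distance of 1.37 Å in the path's first minimum and a C1-C9 distance of 1.23 Å at the start of the path. Opposite these stand a C2-C6 distance of 1.49 Å at the product end, a C9-C3 distance of 1.47 Å in the path's last minimum and a C1-C9 distance of 1.20 Å in the path's last minimum. The same picture holds a C3-C2 distance of 1.55 Å at the product end of the path. Between these two pictures lie a C2-C6 distance of 1.37 Å at the saddle, a C9-C3 distance of 1.41 Å at the saddle point and a C1-C9 distance of 1.21 Å at the saddle point. The forming bond itself stands at a C3-C2 distance of 2.18 Å at the transition state, and the guess of 2.27 Å for C3-C2 is 0.09 Å longer than the calculated value. The potential mimics ωB97M-V/def2-TZVPD.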